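`COc1co[c:9]([N:8]=[N+:5]=[N-:6])[n:1]1>>COc1co[c:9]2[n:8][n:5][n:6][n:1]12`

`c1c[n:1][c:9]([N:8]=[N+:5]=[N-:6])o1>>c1c[n:1]2[n:6][n:5][n:8][c:9]2o1`

Taken from left to right as drawn, each of the two reactions is an azide-tetrazole ring closure.

One group separates the two structures: the methoxy member carries a methoxy group on a ring carbon where the hydrogen member carries a hydrogen atom. Each left-hand side is an oxazole ring with an azide chain on C9, the ring carbon between the ring oxygen and N1. The chain runs from C9 through N8 and N5 to N6, with a formal plus charge on N5 and a formal minus charge on N6. Each right-hand side has no formal charges and no open chain: it is a bicycle of two five-membered rings sharing one bond. The shared bond is C9-N1, and the new ring runs through N1, N6, N5, N8 and C9. The one new bond is N1-N6, which joins the chain end to the ring nitrogen. No bond between labelled atoms is gone. As drawn, C9-N8 gains double-bond character, and C9-N1 and N5-N8 each drop to a single bond. The changed group stands on the ring carbon bonded to N1, on both sides of each reaction: next to an atom whose bonds change, and outside the new ring. In the methoxy member, the group's oxygen is attached to that carbon, two bonds from N1.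

What is compared throughout is the electronic reaction energy in the gas phase; reaction energies are ranked with their signs, the more negative being the lower, and not ranked at 1.0 kcal/mol or less apart; the same structures, those optimised at B3LYP-D3(BJ)/def2-SVP, are used at both levels; both reaction energies are defined alike: the difference between the reactant and the product, each at its lowest located minimum, with the left-hand side subtracted.

At B3LYP/def2-SVP, 20.3 kcal/mol is computed as the reaction energy of the methoxy member, 16.3 kcal/mol as that of the hydrogen member: a difference of 4.0 kcal/mol, and the hydrogen member lies lower.

At B3LYP-D3(BJ)/def2-SVP the reaction energy of the methoxy member is 18.9 kcal/mol and that of the hydrogen member 15.4 kcal/mol; the two differ by 3.5 kcal/mol, with the hydrogen member the lower.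

The difference, the hydrogen member's reaction energy less the methoxy member's, is what a formal exchange would cost or give: the hydrogen member's reaction forwards together with the methoxy member's backwards.

The step from B3LYP/def2-SVP to B3LYP-D3(BJ)/def2-SVP changes the reaction energy of the methoxy member by -1.4 kcal/mol and that of the hydrogen member by -0.9 kcal/mol; the difference reads -4.0 kcal/mol at B3LYP/def2-SVP and -3.5 kcal/mol at B3LYP-D3(BJ)/def2-SVP and so changes by 0.5 kcal/mol.

The count for this class covers 447 pairs built from 391 reactions: signs aside, the median is 0.7 kcal/mol for a reaction energy's shift and 0.1 kcal/mol for a difference's change, and 0.1 kcal/mol bounds the change in eight pairs out of ten; a lower member can be named at B3LYP/def2-SVP in 166 pairs: at B3LYP-D3(BJ)/def2-SVP the same member is lower in 159, the other in none, and the call is too close in 7; this pair is one of the pairs counted for the class.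

If a pair is a new one of this class, the difference at B3LYP/def2-SVP serves as the estimate at B3LYP-D3(BJ)/def2-SVP, to within 0.1 kcal/mol eight times out of ten; of the 166 ranked pairs the ranking survives in 159; one reaction energy alone shifts by 0.7 kcal/mol in the median, at least double the 0.1 kcal/mol of a difference; the accuracy of either level is not what these counts test.

Held against that rule, this pair's difference changes by 0.5 kcal/mol, outside the rule's 0.1 kcal/mol; the ranking is the same both times: the hydrogen member lies lower at B3LYP/def2-SVP and at B3LYP-D3(BJ)/def2-SVP.

How often such an estimate holds was counted on some computed cases of the class; for further cases it may hold less often.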